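Question: what does "the barrier" mean for the cycloaddition `N#CC[N:1]=[N+:9]=[N-:3].COC(=O)[CH:7]=[CH2:8]>>COC(=O)[C@H:7]1[N:3]=[N:9][N:1](CC#N)[CH2:8]1`, and which numbers can stand under that name?

Two bonds have to be made, N1-C8 and N3-C7, and as drawn no bond has to be broken. The azide `N#CC[N:1]=[N+:9]=[N-:3]` offers its two outer nitrogen atoms, N1 and N3, with N9 between them. The alkene `[CH2:8]=[CH:7]C(=O)OC` offers its methylene end C8 and the carbon C7 that bears the ester group. In the product `COC(=O)[C@@H:7]1[CH2:8][N:1](CC#N)[N:9]=[N:3]1` these atoms make up a ring of five members. The drawn double bond C8-C7 drops to a single bond, and so does the drawn double bond N1-N9. How high is the saddle point, and how does its height depend on the kind of energy, on the level and on the medium?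

An energy needs a convention: barriers are counted from the separated molecules; unless something else is named they are given in electronic energy, in the gas phase, at ωB97M-V/def2-TZVP//B3LYP-D3(BJ)/def2-SVP. In this convention the calculation gives a barrier in electronic energy above the separated molecules at ωB97M-V/def2-TZVP//B3LYP-D3(BJ)/def2-SVP in the gas phase that comes to 15.7 kcal/mol.

Now the kind of energy. With the vibrations of the resting molecules counted in, going from electronic energy to electronic energy with zero-point energy at B3LYP-D3(BJ)/def2-SVP in the gas phase raises the barrier, counted from the separated molecules, by 1.1 kcal/mol. The enthalpy of activation is the enthalpy of the transition state minus that of the reactants, that is, the electronic energy together with the zero-point and thermal corrections. For this step, going from electronic energy to enthalpy at B3LYP-D3(BJ)/def2-SVP in the gas phase moves the barrier, counted from the separated molecules, by 0.6 kcal/mol, which counts as about the same. The next kind is the free energy, where going from electronic energy to free energy (harmonic, 1 atm) at B3LYP-D3(BJ)/def2-SVP in the gas phase raises the barrier, counted from the separated molecules, by 13.5 kcal/mol. With the other treatment of the low modes, going from electronic energy to free energy (low modes after Grimme, 1 atm) at B3LYP-D3(BJ)/def2-SVP in the gas phase raises the barrier, counted from the separated molecules, by 14.5 kcal/mol. The standard state is the remaining choice, and the computed result for it is a barrier in free energy (harmonic, 1 M) above the separated molecules at ωB97M-V/def2-TZVP//B3LYP-D3(BJ)/def2-SVP in the gas phase that comes to 27.3 kcal/mol.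

Now the level of theory, on the same geometries: the barrier in electronic energy above the separated molecules in the gas phase, always with the saddle point and the minima on both sides as optimised at B3LYP-D3(BJ)/def2-SVP, comes to 9.9 kcal/mol at B3LYP-D3(BJ)/def2-SVP, 13.6 kcal/mol at B3LYP-D3(BJ)/def2-TZVP, 14.8 kcal/mol at M06-2X/6-311+G(d,p), 13.8 kcal/mol at ωB97X-D/def2-SVP and 15.7 kcal/mol at ωB97M-V/def2-TZVP. Against the geometry's own level, in electronic energy in the gas phase, the change from B3LYP-D3(BJ)/def2-SVP to B3LYP-D3(BJ)/def2-TZVP//B3LYP-D3(BJ)/def2-SVP raises the barrier, counted from the separated molecules, by 3.7 kcal/mol. With another functional, in electronic energy in the gas phase, the change from B3LYP-D3(BJ)/def2-SVP to M06-2X/6-311+G(d,p)//B3LYP-D3(BJ)/def2-SVP raises the barrier, counted from the separated molecules, by 4.9 kcal/mol. With a third, in electronic energy in the gas phase, the change from B3LYP-D3(BJ)/def2-SVP to ωB97X-D/def2-SVP//B3LYP-D3(BJ)/def2-SVP raises the barrier, counted from the separated molecules, by 3.9 kcal/mol.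

The medium comes at the end. For acetonitrile, going from the gas phase to the SMD (solvation model based on density) continuum model of acetonitrile at B3LYP-D3(BJ)/def2-SVP, in electronic energy, moves the barrier, counted from the separated molecules, by 0.9 kcal/mol, which counts as about the same. For toluene, going from the gas phase to the SMD (solvation model based on density) continuum model of toluene at B3LYP-D3(BJ)/def2-SVP, in electronic energy, moves the barrier, counted from the separated molecules, by 1.0 kcal/mol, which counts as about the same.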